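How high is the barrier for this hydrogen shift, and how far does that number differ from one level of theory to another?

Let us begin with the groups around the reacting atoms, as drawn in `O=[N+]([O-])c1ccc(/[N:3]=[CH:7]/[CH:2]=[CH:9]\[CH3:6])cc1>>O=[N+]([O-])c1ccc([NH:3]/[CH:7]=[CH:2]\[CH:9]=[CH2:6])cc1`. N3 carries a six-membered ring with a nitro group across the ring from it, and N3 is doubly bonded to C7. C7 is joined to C2, C2 is doubly bonded to C9, and C9 holds C6, the methyl carbon that carries H6. The drawing therefore asks for one new bond and one lost bond: H6-N3 forms and H6-C6 breaks. Along the chain, C7-N3 drops to a single bond, C2-C7 rises to a double bond, C9-C2 drops to a single bond and C6-C9 rises to a double bond.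

As drawn, from left to right, this step is a [1,5] sigmatropic shift of hydrogen from a methyl group, cis to the imine carbon and facing the lone pair of nitrogen, to the nitrogen of a 1-azadiene, giving a dienamine.

The saddle point and the minima on both sides were optimised at B3LYP-D3(BJ)/def2-SVP, and every other level you meet here is a single point on those geometries. That leaves two open questions. What does each of the other levels do to the barrier, and what is the barrier at each level? We need a convention for the energies before we start. Unless something else is named, an energy here is an electronic energy at B3LYP-D3(BJ)/def2-SVP in the gas phase and a barrier is counted from the reactant at its lowest located minimum.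

Let us take the shifts one at a time, and begin with a change of basis set alone. Set against B3LYP-D3(BJ)/def2-SVP, B3LYP-D3(BJ)/def2-TZVP//B3LYP-D3(BJ)/def2-SVP raises the barrier, counted from the reactant at its lowest located minimum, by 1.6 kcal/mol; both barriers are in electronic energy in the gas phase. Now change the functional and return to the basis set of the geometry's own level. Set against B3LYP-D3(BJ)/def2-SVP, ωB97X-D/def2-SVP//B3LYP-D3(BJ)/def2-SVP raises the barrier, counted from the reactant at its lowest located minimum, by 1.8 kcal/mol; both barriers are in electronic energy in the gas phase. Keep that functional and take the other basis set. Set against B3LYP-D3(BJ)/def2-SVP, ωB97X-D/def2-TZVP//B3LYP-D3(BJ)/def2-SVP raises the barrier, counted from the reactant at its lowest located minimum, by 3.3 kcal/mol; both barriers are in electronic energy in the gas phase. One level remains, with a third functional. Set against B3LYP-D3(BJ)/def2-SVP, ωB97M-V/def2-TZVP//B3LYP-D3(BJ)/def2-SVP raises the barrier, counted from the reactant at its lowest located minimum, by 4.0 kcal/mol; both barriers are in electronic energy in the gas phase.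

Now for the barriers themselves, in the same order of levels. The geometry's own level gives a 24.5 kcal/mol barrier above the reactant at its lowest located minimum, in electronic energy at B3LYP-D3(BJ)/def2-SVP in the gas phase. With its functional kept and the basis set changed, the calculation has a 26.1 kcal/mol barrier above the reactant at its lowest located minimum, in electronic energy at B3LYP-D3(BJ)/def2-TZVP//B3LYP-D3(BJ)/def2-SVP in the gas phase. The second functional comes with a 26.3 kcal/mol barrier above the reactant at its lowest located minimum, in electronic energy at ωB97X-D/def2-SVP//B3LYP-D3(BJ)/def2-SVP in the gas phase. On the other basis set, it comes with a 27.8 kcal/mol barrier above the reactant at its lowest located minimum, in electronic energy at ωB97X-D/def2-TZVP//B3LYP-D3(BJ)/def2-SVP in the gas phase. The third functional closes the series with a 28.5 kcal/mol barrier above the reactant at its lowest located minimum, in electronic energy at ωB97M-V/def2-TZVP//B3LYP-D3(BJ)/def2-SVP in the gas phase.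

You may also ask how the two ends of the step stand to each other, so let us go through the same levels once again. The geometry's own level has a reaction energy that comes to -2.1 kcal/mol between the reactant and the product, each at its lowest located minimum, in electronic energy at B3LYP-D3(BJ)/def2-SVP in the gas phase. Its functional on the other basis set has a reaction energy that comes to -2.0 kcal/mol between the reactant and the product, each at its lowest located minimum, in electronic energy at B3LYP-D3(BJ)/def2-TZVP//B3LYP-D3(BJ)/def2-SVP in the gas phase. For the second functional there is a reaction energy that comes to -1.3 kcal/mol between the reactant and the product, each at its lowest located minimum, in electronic energy at ωB97X-D/def2-SVP//B3LYP-D3(BJ)/def2-SVP in the gas phase. On the other basis set, that functional has a reaction energy that comes to -1.1 kcal/mol between the reactant and the product, each at its lowest located minimum, in electronic energy at ωB97X-D/def2-TZVP//B3LYP-D3(BJ)/def2-SVP in the gas phase. The third functional has a reaction energy that comes to -0.3 kcal/mol between the reactant and the product, each at its lowest located minimum, in electronic energy at ωB97M-V/def2-TZVP//B3LYP-D3(BJ)/def2-SVP in the gas phase.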